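The forecaster thought of a polarity match on seeing the two structures, with a hydridic end at boron, an acidic end at nitrogen and a strongly polarized carbon-oxygen double bond to receive them. The step in question is `c1ccc([NH2+:7][BH3-:9])cc1.[CH2:3]=[O:2]>>c1ccc([NH:7][BH2:9])cc1.[CH3:3][OH:2]`. As drawn, from left to right, this step is a transfer of two hydrogens from an amine borane to a carbonyl group. Partner A is `[BH3-:9][NH2+:7]c1ccccc1`, which bears H9, N7, H7 and B9, and partner B is `[CH2:3]=[O:2]`, which bears O2 and C3.

In partner A, a phenyl ring stands on N7, which also bears H7 and is bonded to B9, and B9 bears H9. As drawn, N7 carries a formal positive charge and B9 a formal negative charge, and neither carries one in the product. In partner B, C3 is doubly bonded to O2. The products as drawn are `[BH2:9][NH:7]c1ccccc1` and `[CH3:3][OH:2]`. H9-C3 and H7-O2 form, B9-H9 and H7-N7 break, and C3-O2 drops to a single bond.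

The forecaster reasoned that the polarity match would favor both transfers. The forecaster argued that an unsubstituted carbon would make formaldehyde the most reactive carbonyl partner available. It reasoned that the phenyl group would pull electron density from N7, and that H7 would thereby become more acidic. The same group should leave the boron-hydrogen bonds slightly less rich in electrons, which would make the hydride part a little less easy. The forecaster judged that these points would fix a figure for the barrier. For the transition state the forecaster pictured a hydride partly transferred from boron to carbon, with B9-H9 stretched and H9-C3 still long. The transfer of H7 should trail that of H9, with H7 still closer to N7 than to O2. The forecaster reasoned that the two transfers would balance, and that the transition state would stand midway along the path, neither early nor late.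

The saddle point of the calculation carries a single imaginary frequency of 601i cm-1, and the path has a single stage. H9-C3 makes up 42% of the stretching of the four forming and breaking bonds in the imaginary mode, and H7-O2 makes up 29% of the stretching of the four forming and breaking bonds in the imaginary mode. B9-H9 makes up 17% of the stretching of the four forming and breaking bonds in the imaginary mode, and H7-N7 makes up 13% of the stretching of the four forming and breaking bonds in the imaginary mode.

The energies come next. Energies are given in electronic energy at ωB97X-D/def2-TZVP//B3LYP-D3(BJ)/def2-SVP in the gas phase, unless something else is named, and a barrier is counted from the complex of the two partners. How high is the climb? The calculation gives a 10.5 kcal/mol barrier in electronic energy above the complex of the two partners at ωB97X-D/def2-TZVP//B3LYP-D3(BJ)/def2-SVP in the gas phase. The blind forecast of 17.0 kcal/mol for the barrier in electronic energy above the complex of the two partners at ωB97X-D/def2-TZVP//B3LYP-D3(BJ)/def2-SVP in the gas phase was 6.5 kcal/mol too high. Across the whole step there stands a reaction energy in electronic energy between the minima at the two ends of the path at ωB97X-D/def2-TZVP//B3LYP-D3(BJ)/def2-SVP in the gas phase that comes to -26.5 kcal/mol. For the frontier orbitals of the two partners, the computed values include the HOMO of partner A at -7.1 eV at B3LYP-D3(BJ)/def2-SVP and the LUMO of partner B at -1.3 eV at B3LYP-D3(BJ)/def2-SVP. On the two possible pairings, the gap from the HOMO of partner B to the LUMO of partner A at B3LYP-D3(BJ)/def2-SVP, 6.5 eV, is larger than the gap from the HOMO of partner A to the LUMO of partner B at B3LYP-D3(BJ)/def2-SVP, 5.9 eV.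

How far have the atoms moved on the side of H9? For B9-H9 the optimised structures have a B9-H9 distance of 1.22 Å at the reactant end of the path and a B9-H9 distance of 1.36 Å at the transition state. The forecast of 1.34 Å for B9-H9 was 0.02 Å too short, which counts as a hit. For H9-C3 the calculation offers an H9-C3 distance of 1.11 Å at the product end of the path, set beside an H9-C3 distance of 1.41 Å at the transition state. The forecast of 1.48 Å for H9-C3 was 0.07 Å too long, which counts as a hit.

What of the side of H7? Here the path has an H7-N7 distance of 1.03 Å at the reactant end of the path and an H7-N7 distance of 1.12 Å at the transition state. The bond to O2 comes with an H7-O2 distance of 0.97 Å at the product end of the path and an H7-O2 distance of 1.41 Å at the transition state.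

The electron distribution is the next question. By bond order is meant the Wiberg bond order in the IAO basis, by charge the IAO charge, at B3LYP-D3(BJ)/def2-SVP. Partner A offers B9 with a charge of -0.35 e at the reactant end of the path and B9 with a charge of -0.17 e at the transition state. Partner B offers O2 with a charge of -0.36 e at the reactant end of the path and O2 with a charge of -0.53 e at the transition state. Alongside stand C3 with a charge of 0.16 e at the reactant end of the path and C3 with a charge of 0.06 e at the transition state.

How far has each bond come at the transition state? The bond order of H7-O2 at the transition state, 0.26, is smaller than that of H9-C3, 0.41, and the bond order of B9-H9 at the transition state, 0.54, is smaller than that of H7-N7, 0.63. Beside them the structure has a C3-O2 bond order of 1.43 at the transition state and a B9-N7 bond order of 0.87. Set against the two ends of the path, H9-C3 has made 43% of its change in bond order, and B9-H9 has made 45% of its change in bond order. On the side of H7, H7-O2 has made 24% of its change in bond order, and H7-N7 has made 24% of its change in bond order. On average the four forming and breaking bonds stand at 34% of their change in bond order. The blind forecast that the transition state would be central does not hold: this is an early transition state.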